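`COC[C@@H:7]1[CH2:8][CH:6]=[N:9]1`

At the reactant end of the path the molecule is a four-membered ring of three carbons and one nitrogen. Going round it, C7 is joined to C8, C8 to C6, C6 to N9, and N9 back to C7. The only double bond of the ring lies between C6 and N9. C8 is a methylene group, C6 carries one hydrogen, and C7 carries one hydrogen and a methoxymethyl group, which makes C7 a stereocentre as drawn.

The reaction as drawn is `COC[C@@H:7]1[CH2:8][CH:6]=[N:9]1>>COC/[CH:7]=[N:9]/[CH:6]=[CH2:8]`. The step drawn here, read from left to right, is a four-electron ring opening of a 1-azetine.

Which bonds must change can be read by laying the two sides next to each other. C8-C7 breaks, and no ring remains on the right. C8-C6 rises to a double bond. N9-C7 rises to a double bond. C6-N9 drops to a single bond. The four former ring atoms now form an open chain that runs C7, N9, C6, C8, with C8 as its methylene end. No hydrogen changes its atom: C7 and C6 hold one each on both sides, C8 holds two, and the methoxymethyl group stands on C7 on both sides.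

That leaves several questions open. Does the energy pass over one crest or several? Where does the transition state lie, and how high is it? At what place on the path has the breaking bond gone through the middle of its change? How do the ring and the open chain compare in energy? What follows is electronic energy at B3LYP-D3(BJ)/def2-SVP in the gas phase wherever nothing else is named, with each barrier counted from the minimum at the reactant end of the path. Bond orders are Wiberg bond orders in the IAO basis.

The number of crests comes straight from the profile. In the calculation, the path has a single stage.

On the climb, the ring bond between C7 and C8 is the one to look at, and at 26% of the stretch of the path in which the bonds change the electronic energy at B3LYP-D3(BJ)/def2-SVP in the gas phase is 29.0 kcal/mol above the minimum at the reactant end of the path, with C8-C7 at 1.98 Å (bond order 0.76).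

Next comes the crest. The transition state lies at 39% of the stretch of the path in which the bonds change. At the transition state itself, at 39% of the stretch of the path in which the bonds change the electronic energy at B3LYP-D3(BJ)/def2-SVP in the gas phase is 31.7 kcal/mol above the minimum at the reactant end of the path, with C8-C7 at 2.09 Å (bond order 0.60). For the height of this crest the calculation gives a barrier in electronic energy above the minimum at the reactant end of the path at B3LYP-D3(BJ)/def2-SVP in the gas phase that comes to 31.7 kcal/mol, beside a barrier in electronic energy above the minimum at the reactant end of the path at ωB97M-V/def2-TZVP//B3LYP-D3(BJ)/def2-SVP in the gas phase that comes to 33.8 kcal/mol. Judged by how far the bond changes have come, the transition state is central.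

The breaking bond has its own midpoint on the path. Here, C8-C7 is half changed at 44% of the stretch of the path in which the bonds change.

Past the crest, the distance between C7 and C8 is again the thing to read, and at 77% of the stretch of the path in which the bonds change the electronic energy at B3LYP-D3(BJ)/def2-SVP in the gas phase is 16.1 kcal/mol above the minimum at the reactant end of the path, with C8-C7 at 2.38 Å (bond order 0.18). At 77% of that stretch the path is not yet at its end: the energy there lies 24.3 kcal/mol above the minimum at the product end of the path. Between the ring and the open chain the calculation has a -8.2 kcal/mol reaction energy in electronic energy between the minima at the two ends of the path at B3LYP-D3(BJ)/def2-SVP in the gas phase.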